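The amine oxide `CC(C)[C@@H:9]([CH:1]=[CH2:5])[N+:3](C)(C)[O-:4]` has its reacting atoms in one chain: the oxygen O4, with a formal negative charge, sits on N3, which has a formal positive charge and two methyl groups; N3 stands on C9, and C9 carries an isopropyl group, one hydrogen and the vinyl group made up of C1 and its methylene end C5. On the other side stands `CC(C)/[CH:9]=[CH:1]\[CH2:5][O:4][N:3](C)C`, a neutral hydroxylamine ether with no formal charges. The step drawn here, read from left to right, is a [2,3]-Meisenheimer rearrangement of an allylic amine oxide. In the product, O4 is bonded to the methylene carbon C5 and to N3, and the two methyl groups complete the three partners of N3; in the reactant, N3 has four partners. C5-O4 forms as the new bond, and C9-N3 breaks. As drawn, C1-C9 rises to a double bond, and C5-C1 drops to a single bond. C9 is a stereocentre in the reactant and an alkene carbon in the product. The double bond of the product is drawn as the Z isomer, with the isopropyl group on C9 and the methylene carbon C5 on the same side. Electronic energies in the gas phase are used throughout; the two levels differ in how the energy is computed, not in the structures: the geometries are those of B3LYP-D3(BJ)/def2-SVP; reaction energies are differences between the reactant and the product, each at its lowest located minimum. The reaction energy of this step is -17.7 kcal/mol at B3LYP-D3(BJ)/def2-SVP, -14.2 kcal/mol at ωB97M-V/def2-TZVP: a shift of +3.5 kcal/mol. For this class (91 counted steps), the median shift is +3.3 kcal/mol, with eight of ten between +1.3 kcal/mol and +4.1 kcal/mol; this step, one of those counted, lies inside that span. On a further step of the class, the class's rule gives that step's reaction energy at ωB97M-V/def2-TZVP as the one at B3LYP-D3(BJ)/def2-SVP plus 3.3 kcal/mol, usually to within 2.0 kcal/mol (how far that span reaches from its median); it is the shift's spread that the margin measures: how near either level comes to the true value is another matter; a margin of more than half the median (2.0 kcal/mol on 3.3 kcal/mol) leaves the sign of the shift settled in eight cases of ten and its size open between +1.3 kcal/mol and +4.1 kcal/mol: what carries over is which way, not how far. Applied to this step, the rule turns -17.7 kcal/mol into -14.4 kcal/mol (plus 3.3 kcal/mol); the calculation at ωB97M-V/def2-TZVP has -14.2 kcal/mol, 0.2 kcal/mol away, inside the margin; without the median shift the two values lie 3.5 kcal/mol apart.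

How often such an estimate holds was counted on some computed cases of the class; for further cases it may hold less often.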